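Which molecules stand on the two sides of `CC[C@H:8](C(C)C)[C:4](=O)[CH:1]=[N+:9]=[N-:6]>>CC[C@H:8](C(C)C)[CH:1]=[C:4]=O.[N:9]#[N:6]`, where the bond C8-C1 has to be made and the bonds C8-C4 and C1-N9 have to be broken?

As drawn, from left to right, this step is a Wolff rearrangement.

The left side is one molecule, `CC[C@@H:8]([C:4](=O)[CH:1]=[N+:9]=[N-:6])C(C)C`, a diazo ketone. Its carbonyl carbon C4 is bonded to C8 and to C1. C8 is a stereocentre that carries a hydrogen, an ethyl group and an isopropyl group. C1 carries one hydrogen and the diazo group, drawn with double bonds C1-N9 and N9-N6, a formal positive charge on N9 and a formal negative charge on N6. The right side holds two molecules: the ketene `CC[C@@H:8]([CH:1]=[C:4]=O)C(C)C` and dinitrogen, `[N:9]#[N:6]`. C8-C4 breaks and C8-C1 forms, which places the carbon C8 with its three substituents on C1. The configuration at C8 is drawn with C1 in the place of C4. C1-N9 breaks, and N9 and N6 leave as a neutral molecule in which N9-N6 rises to a triple bond. C4-C1 rises to a double bond, and C4 ends with two neighbours, C1 and the oxygen. Neither formal charge remains on the right side.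

The class is one in which one molecule becomes two; the level is B3LYP-D3(BJ)/def2-SVP in the gas phase, for geometries and harmonic frequencies too; both reaction energies are differences between the separate, relaxed molecules of the two sides, product side less reactant side. For this step the calculation gives a reaction energy of -21.9 kcal/mol in electronic energy and of -25.1 kcal/mol with zero-point energy: its correction is -3.2 kcal/mol. Every vibration keeps some energy even at absolute zero, its zero-point energy; one molecule ends as two, so some vibrations have turned into free motion, and the product side holds less zero-point energy. Over 8,144 computed steps of every class in which one molecule becomes two (up to 24 non-hydrogen atoms), the median correction is -3.8 kcal/mol, four in five from -5.0 kcal/mol to -2.4 kcal/mol; so a step of no known class is estimated by its electronic reaction energy less 3.8 kcal/mol, with 1.4 kcal/mol as the margin. Among 110 counted steps of this class the median correction is -2.9 kcal/mol; -3.0 kcal/mol to -2.7 kcal/mol holds four in five; the step told here stands under that range. The reaction energy with zero-point energy of a further step of this class is estimated by its electronic reaction energy less 2.9 kcal/mol, the margin being 0.2 kcal/mol (how far that range reaches from its median); a margin here is on the correction alone, not on the reaction energy's own accuracy. Worked on this step, the rule by the count of molecules gives -25.7 kcal/mol; computed: -25.1 kcal/mol; 0.6 kcal/mol apart, inside the count's margin of 1.4 kcal/mol. With the class known, -21.9 kcal/mol less 2.9 kcal/mol comes to -24.8 kcal/mol, which leaves 0.3 kcal/mol to the computed -25.1 kcal/mol, outside the class's margin of 0.2 kcal/mol; of the two the class's rule lands nearer. On the same geometries the more reliable ωB97M-V/def2-TZVP gives this step an electronic reaction energy of -34.7 kcal/mol.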